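Reactant end of the path: two separate molecules, and no bond between them yet. The azide `C[Si](C)(C)C[N:5]=[N+:9]=[N-:4]` is a chain of three nitrogens, N5, N9 and N4, with the trimethylsilylmethyl group on N5. As drawn, N9 has the formal plus charge, N4 has the formal minus charge, and N5 is doubly bonded to N9. The alkene `[CH2:7]=[CH:1]OC` has two carbons, C1 and C7. C1 carries the methoxy group and one hydrogen; C7 is the methylene end, with two hydrogens.

The whole step, with labels on the reacting atoms: `C[Si](C)(C)C[N:5]=[N+:9]=[N-:4].CO[CH:1]=[CH2:7]>>CO[C@H:1]1[N:5](C[Si](C)(C)C)[N:9]=[N:4][CH2:7]1`. The step drawn here, read from left to right, is a 1,3-dipolar cycloaddition of an azide to an alkene.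

Now the labels across the arrow. N5 ends up joined to C1, so N5-C1 is a new bond. N4 ends up joined to C7, so N4-C7 is a new bond. That makes two bonds that form, and no bond is drawn as breaking. C1-C7 drops to a single bond, and N5-N9 drops to a single bond as well. The product `CO[C@@H:1]1[CH2:7][N:4]=[N:9][N:5]1C[Si](C)(C)C` has a five-membered ring of C1, N5, N9, N4 and C7, with a double bond drawn between N9 and N4. Its nitrogens carry no formal charge. N5 now has three neighbours: the methylene carbon of the trimethylsilylmethyl group, N9 and C1. C1 is drawn as a stereocentre and keeps its methoxy group and its hydrogen. Every atom of both molecules is in this ring compound; nothing leaves and no hydrogen moves.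

Convention for these notes: unless the sentence names something else, read every energy as electronic energy at B3LYP-D3(BJ)/def2-SVP in the gas phase and every barrier as measured from the complex of the two partners. Also, by bond order is meant the Wiberg bond order in the IAO basis.

Atoms to look at on the way up: N5 with C1, and N4 with C7. 27% into the stretch of the path in which the bonds change, the electronic energy at B3LYP-D3(BJ)/def2-SVP in the gas phase stands at 17.9 kcal/mol above the complex of the two partners; N5-C1 is 2.32 Å long (bond order 0.16), N4-C7 is 2.32 Å long (0.20).

Where does the transition state lie? The transition state is reached at 41% of the stretch of the path in which the bonds change.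

How high does it stand? The calculation gives a barrier of 19.9 kcal/mol at B3LYP-D3(BJ)/def2-SVP in the gas phase, in electronic energy, above the complex of the two partners. Beside it stands a barrier of 24.0 kcal/mol at ωB97M-V/def2-TZVP//B3LYP-D3(BJ)/def2-SVP in the gas phase, in electronic energy, above the complex of the two partners.

How far have the bond changes come at that point? Judged by how far the bond changes have come at the transition state, 33% on average (under 40% early, over 60% late), the transition state is early; the per cent of the stretch says where it lies on the way, which is another measure. The path has a single stage.

The same four atoms again: N5 with C1, N4 with C7. 96% into the stretch of the path in which the bonds change, the electronic energy at B3LYP-D3(BJ)/def2-SVP in the gas phase stands at 13.5 kcal/mol below the complex of the two partners; N5-C1 is 1.63 Å long (bond order 0.84), N4-C7 is 1.52 Å long (0.97).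

The path goes on beyond the point at 96% of that stretch: the energy there is still 10.5 kcal/mol above the minimum at the product end of the path. The step comes with a -24.0 kcal/mol reaction energy at B3LYP-D3(BJ)/def2-SVP in the gas phase, in electronic energy, between the minima at the two ends of the path.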